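What the forecaster could see was the drawing of the step and the list of bonds that change, along with the level and the medium; what it could not see was any number of the calculation. The step as drawn is `C[N:7]=[N+:9]=[N-:6].C[C:3](C1CC1)=[CH2:8]>>C[N:7]1[N:9]=[N:6][C@:3](C)(C2CC2)[CH2:8]1`. The step drawn here, read from left to right, is a 1,3-dipolar cycloaddition of an azide to an alkene. Partner A is `C[N:7]=[N+:9]=[N-:6]`, which bears N6, N7 and N9, and partner B is `[CH2:8]=[C:3](C)C1CC1`, which bears C3 and C8. The drawing can be read directly. C3 carries a methyl group and a cyclopropyl ring and is double-bonded to the methylene end C8. N7 carries the methyl group of the azide, N9 is its central nitrogen and N6 its terminal one. N7-C8 and N6-C3 are the two bonds that form, so a ring of five atoms closes, and C8-C3 and N7-N9 each drop to a single bond.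

The forecaster reasoned that the two alkyl-type groups on C3 would make the alkene electron-rich. It reasoned that the alkene would supply the high-lying filled orbital and the azide the empty one. The forecaster argued that the filled orbital would be largest on C8 and, mistakenly, that the empty orbital would be largest on N7, when in an azide it is larger on the terminal nitrogen, here N6. On the forecaster's premise, N7-C8 should be the more advanced contact at the transition state. The forecaster expected N6-C3 to lag and stay long at the fully substituted carbon. On the barrier, the forecaster reasoned that the azide would have to bend and that the alkene would give up its pi bond before the ring bonds were made. It reasoned that the loss of translational and rotational freedom would add an entropy cost to the free energy. The forecaster concluded that the transition state would be central between reactants and product, with the bonds partly formed and the ring still open.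

In the calculation, the path runs in one stage. At the methylene end, the optimised saddle point has an N7-C8 distance of 2.14 Å at the transition state. The forecast of 2.10 Å for N7-C8 came out 0.04 Å too short, which counts as a hit. The contact at the substituted carbon comes out as an N6-C3 distance of 2.18 Å. The forecast of 2.35 Å for N6-C3 came out 0.17 Å too long.

Bonding at the saddle point comes next, and charges are IAO charges and bond orders are Wiberg bond orders in the IAO basis, at B3LYP-D3(BJ)/def2-SVP. The bond order of N7-C8 at the transition state, 0.34, and that of N6-C3, 0.32, are about the same. The bonds inside the two partners stand at a bond order of 1.42 for N7-N9 at the transition state, a bond order of 1.52 for C8-C3 and a bond order of 2.09 for N9-N6. On average the two forming bonds stand at 34% of their change in bond order, and the structure has a synchronicity of 1.00 at the transition state. The blind forecast that the transition state would be central does not hold: the transition state is early.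

The orbitals of the separated partners offer one further measure: the gap from the HOMO of partner A to the LUMO of partner B at B3LYP-D3(BJ)/def2-SVP, 7.4 eV, is larger than the gap from the HOMO of partner B to the LUMO of partner A at B3LYP-D3(BJ)/def2-SVP, 5.8 eV. Energies remain, and unless the sentence names something else, read every energy as free energy (harmonic, 1 M) at B3LYP-D3(BJ)/def2-TZVP on geometries from B3LYP-D3(BJ)/def2-SVP in the gas phase and every barrier as measured from the separated molecules. Bending the partners into place has its price, and the electronic distortion energy of partner A at B3LYP-D3(BJ)/def2-SVP in the gas phase, 21.8 kcal/mol, is larger than that of partner B, 7.6 kcal/mol. Against that cost stands an electronic interaction energy of -14.1 kcal/mol between the two distorted partners at the transition state at B3LYP-D3(BJ)/def2-SVP in the gas phase. For the step from end to end, the calculation arrives at a reaction energy that comes to -6.8 kcal/mol in free energy (harmonic, 1 M) between the separate, relaxed molecules of the two sides at B3LYP-D3(BJ)/def2-TZVP//B3LYP-D3(BJ)/def2-SVP in the gas phase. Electronic energy gives a 15.4 kcal/mol barrier in electronic energy above the separated molecules at B3LYP-D3(BJ)/def2-SVP in the gas phase. In free energy, the step has a 30.9 kcal/mol barrier in free energy (harmonic, 1 M) above the separated molecules at B3LYP-D3(BJ)/def2-TZVP//B3LYP-D3(BJ)/def2-SVP in the gas phase. The blind forecast of 29.0 kcal/mol for the barrier in free energy (harmonic, 1 M) above the separated molecules at B3LYP-D3(BJ)/def2-TZVP//B3LYP-D3(BJ)/def2-SVP in the gas phase came out 1.9 kcal/mol too low, which counts as a hit. For steps of this kind the more reliable ωB97M-V/def2-TZVP puts the reaction energy about 10 kcal/mol lower than B3LYP-D3(BJ)/def2-TZVP does, which would make it about -17 kcal/mol in free energy for this step.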